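`CCOc1cccc(-[n:2]2[n:4][n:5][c:9](C)[n:6]2)c1`

The reactant is a five-membered ring of four nitrogens and one carbon. N2 lies between N4 and N6 and carries a phenyl ring, with an ethoxy group meta to the point of attachment. C9 lies between N5 and N6 and carries a methyl group. The reaction as drawn is `CCOc1cccc(-[n:2]2[n:4][n:5][c:9](C)[n:6]2)c1>>CCOc1cccc([N-:2][N+:6]#[C:9]C)c1.[N:4]#[N:5]`. The step drawn here, read from left to right, is a loss of dinitrogen from a 2,5-disubstituted tetrazole to a nitrile imine. Two ring bonds break, C9-N5 and N2-N4, so N4 and N5 leave as dinitrogen. The drawn product keeps the chain of N2, N6 and C9, with a formal negative charge on N2, a formal positive charge on N6 and a triple bond between N6 and C9.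

From these structures the forecaster reasoned that the stabilisation of the intact ring must be paid for. Dinitrogen should be a very stable product, and the aryl group on N2 should help to carry the charge of the nitrile imine. The forecaster concluded that the fragmentation should be uphill in electronic energy, because a nitrile imine should be a high-energy dipole. The forecaster argued that the barrier must exceed that cost, since two ring bonds would have to stretch before the new triple bonds are formed. The aryl group and the methyl group should each ease the climb somewhat.

In what follows, energies are given in electronic energy at ωB97M-V/def2-TZVP//B3LYP-D3(BJ)/def2-SVP in the gas phase, unless something else is named, and a barrier is counted from the minimum at the reactant end of the path. The calculation gives a barrier of 47.1 kcal/mol in electronic energy above the minimum at the reactant end of the path at ωB97M-V/def2-TZVP//B3LYP-D3(BJ)/def2-SVP in the gas phase. The blind forecast of 40.0 kcal/mol for the barrier in electronic energy above the minimum at the reactant end of the path at ωB97M-V/def2-TZVP//B3LYP-D3(BJ)/def2-SVP in the gas phase was 7.1 kcal/mol too low.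

The same saddle point can be quoted in other kinds of energy. With the zero-point term the climb stands at a barrier of 43.5 kcal/mol in electronic energy with zero-point energy above the minimum at the reactant end of the path at ωB97M-V/def2-TZVP//B3LYP-D3(BJ)/def2-SVP in the gas phase. In enthalpy the figure is a barrier of 44.1 kcal/mol in enthalpy above the minimum at the reactant end of the path at ωB97M-V/def2-TZVP//B3LYP-D3(BJ)/def2-SVP in the gas phase. The free energy comes to a barrier of 42.8 kcal/mol in free energy (harmonic, 1 atm) above the minimum at the reactant end of the path at ωB97M-V/def2-TZVP//B3LYP-D3(BJ)/def2-SVP in the gas phase. Treating the low modes after Grimme gives a barrier of 42.9 kcal/mol in free energy (low modes after Grimme, 1 atm) above the minimum at the reactant end of the path at ωB97M-V/def2-TZVP//B3LYP-D3(BJ)/def2-SVP in the gas phase. The standard state of a free energy for dissolved species is the fixed reference concentration at which each species is counted. On that footing the harmonic treatment gives a barrier of 42.8 kcal/mol in free energy (harmonic, 1 M) above the minimum at the reactant end of the path at ωB97M-V/def2-TZVP//B3LYP-D3(BJ)/def2-SVP in the gas phase. The Grimme treatment gives a barrier of 42.9 kcal/mol in free energy (low modes after Grimme, 1 M) above the minimum at the reactant end of the path at ωB97M-V/def2-TZVP//B3LYP-D3(BJ)/def2-SVP in the gas phase.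

The geometries can also stay as they are. The barrier in electronic energy above the minimum at the reactant end of the path in the gas phase, always with the saddle point and the minima on both sides as optimised at B3LYP-D3(BJ)/def2-SVP, comes to 39.7 kcal/mol at B3LYP-D3(BJ)/def2-SVP, 45.3 kcal/mol at M06-2X/6-311+G(d,p), 45.8 kcal/mol at M06-2X/def2-TZVP, 46.6 kcal/mol at ωB97X-D/6-311+G(d,p) and 47.1 kcal/mol at ωB97M-V/def2-TZVP. Taken one at a time, in electronic energy in the gas phase, the change from B3LYP-D3(BJ)/def2-SVP to M06-2X/6-311+G(d,p)//B3LYP-D3(BJ)/def2-SVP raises the barrier, counted from the minimum at the reactant end of the path, by 5.6 kcal/mol. In electronic energy in the gas phase, the change from B3LYP-D3(BJ)/def2-SVP to M06-2X/def2-TZVP//B3LYP-D3(BJ)/def2-SVP raises the barrier, counted from the minimum at the reactant end of the path, by 6.2 kcal/mol. In electronic energy in the gas phase, the change from B3LYP-D3(BJ)/def2-SVP to ωB97X-D/6-311+G(d,p)//B3LYP-D3(BJ)/def2-SVP raises the barrier, counted from the minimum at the reactant end of the path, by 7.0 kcal/mol.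

There remains the end of the path. The step closes with a reaction energy of 20.7 kcal/mol in electronic energy between the minima at the two ends of the path at ωB97M-V/def2-TZVP//B3LYP-D3(BJ)/def2-SVP in the gas phase. The same minima also carry a reaction energy of 18.9 kcal/mol in electronic energy between the minima at the two ends of the path at B3LYP-D3(BJ)/def2-SVP in the gas phase. The blind forecast of 12.0 kcal/mol for the reaction energy in electronic energy between the minima at the two ends of the path at ωB97M-V/def2-TZVP//B3LYP-D3(BJ)/def2-SVP in the gas phase was 8.7 kcal/mol too low.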